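`C1CC1[N+:3](=[CH2:6])[O-:2].N#C/[CH:9]=[CH:7]\C#N>>N#C[C@H:9]1[CH2:6][N:3](C2CC2)[O:2][C@H:7]1C#N`

`CC[N+:3](=[CH2:6])[O-:2].N#C/[CH:9]=[CH:7]\C#N>>CC[N:3]1[CH2:6][C@H:9](C#N)[C@H:7](C#N)[O:2]1`

One class holds both reactions shown: taken from left to right as drawn, either one is a 1,3-dipolar cycloaddition of a nitrone to an alkene.

Both the cyclopropyl member and the ethyl member have the same alkene on the left-hand side: C7 and C9 joined by a double bond, with a cyano group on each of the two carbons. Beside it on the left stands the nitrone of each member, three atoms in a row: the methylene carbon C6, double-bonded to N3, and O2 on N3. N3 carries a formal positive charge and O2 a formal negative charge. The right-hand side of each member is one molecule with a ring of five atoms, running N3, C6, C9, C7, O2 and back to N3, and the formal charges are gone. Two bonds form, the same two in both members: C6-C9 and O2-C7. C6-N3 drops to a single bond, and C9-C7 drops to a single bond. The one group that is changed is the group on N3: cyclopropyl in the cyclopropyl member, ethyl in the ethyl member. On the left-hand side it sits on N3, one end of the C6-N3 double bond. On the right-hand side it sits on that same atom, now a ring nitrogen next to C6 and O2, the two atoms that carry the new bonds on that end of the ring.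

At neither level is a structure relaxed again: reactants and products stand as optimised at B3LYP-D3(BJ)/def2-SVP; gas phase and electronic energy are common to the four reaction energies; lower means further towards the negative; at 1.0 kcal/mol or less apart, two reaction energies are too close to call; either member's reaction energy is a difference between the separate, relaxed molecules of the two sides: right-hand side less left-hand side.

At B3LYP-D3(BJ)/def2-SVP, -25.1 kcal/mol is computed as the reaction energy of the cyclopropyl member, -24.4 kcal/mol as that of the ethyl member, 0.7 kcal/mol from each other: no lower member is named.

The cyclopropyl member has a reaction energy of -31.6 kcal/mol at ωB97M-V/def2-TZVP, the ethyl member one of -30.4 kcal/mol; the cyclopropyl member's reaction energy is the lower of the two, by 1.2 kcal/mol.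

Subtracting the cyclopropyl member's reaction energy from the ethyl member's gives the energy of a formal exchange: the ethyl member's reaction forwards, the cyclopropyl member's backwards.

From B3LYP-D3(BJ)/def2-SVP to ωB97M-V/def2-TZVP, -6.5 kcal/mol is the shift of the cyclopropyl member's reaction energy and -6.0 kcal/mol that of the ethyl member's; the difference between the two changes by 0.5 kcal/mol, from +0.7 kcal/mol to +1.2 kcal/mol.

For 534 counted pairs from 643 reactions of the class, a reaction energy shifts by 3.7 kcal/mol in the median, a difference by 0.8 kcal/mol (sizes only); eight in ten differences change by 1.6 kcal/mol at most; a lower member is named at B3LYP-D3(BJ)/def2-SVP in 385 pairs; at ωB97M-V/def2-TZVP that member stays lower in 341, gives way in 1, and the call is too close in 43; this pair is one of the pairs counted for the class.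

If a further pair from the class is to be judged, the difference at B3LYP-D3(BJ)/def2-SVP is kept as the estimate at ωB97M-V/def2-TZVP, with 1.6 kcal/mol either way covering eight cases out of ten; the ranking is kept in 341 of 385 ranked pairs; one reaction energy alone shifts by 3.7 kcal/mol in the median, at least double the 0.8 kcal/mol of a difference; whether either level is right in itself, these counts do not say.

This pair: a change of 0.5 kcal/mol in the difference, within the 1.6 kcal/mol that covers eight pairs in ten; and a ranking is possible at ωB97M-V/def2-TZVP (the cyclopropyl member lower) but not at B3LYP-D3(BJ)/def2-SVP.

How often such an estimate holds was counted on some computed cases of the class; for further cases it may hold less often.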